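`C=[C:8]1[O:9][C:7](=O)[C@@:2]1(C)C(F)(F)F`

Bonds to account for here: C2-C8 and C7-O9 on the breaking side, C2-C7 and O9-C8 on the making side, all labelled in `C=[C:8]1[O:9][C:7](=O)[C@@:2]1(C)C(F)(F)F>>C=[C:8]=[O:9].C[C:2](C(F)(F)F)=[C:7]=O`. The step drawn here, read from left to right, is a [2+2] cycloreversion of a 4-alkylidene beta-lactone to two ketenes.

The reactant `C=[C:8]1[O:9][C:7](=O)[C@@:2]1(C)C(F)(F)F` is one molecule with a four-membered ring of C2, C8, O9 and C7. Going round it, C2 is joined to C8 and C7, O9 bridges C8 and C7, and all four ring bonds are drawn single. C7 carries an exocyclic carbonyl oxygen, so C7 bears two oxygens: that one and the ring oxygen O9. This corner of the ring is a cyclic ester. C8 carries an exocyclic methylene group on a carbon-carbon double bond, and that is the alkylidene of the name. C8 and C7 bear no hydrogen. C2 is quaternary: beyond its two ring bonds it holds a methyl group and a trifluoromethyl group, and it is a stereocentre as drawn.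

The two bonds that go share no atom, and they lie on opposite edges of the ring. C2-C8 breaks. C7-O9 breaks. The two remaining ring bonds each end up in a different molecule, and no new atom pair is joined. C2-C7 rises to a double bond, and O9-C8 rises to a double bond. In `C=[C:8]=[O:9]`, C8 bears the methylene carbon and O9, now a terminal oxygen, each by a double bond. In `C[C:2](=[C:7]=O)C(F)(F)F`, C7 bears C2 and its carbonyl oxygen by double bonds, and C2 holds the methyl and trifluoromethyl groups, its stereocentre gone.

Electronic energies in the gas phase, barriers from the reactant at its lowest located minimum; both levels on geometries from B3LYP-D3(BJ)/def2-SVP. At M06-2X/def2-TZVP this step's barrier is 54.1 kcal/mol, at ωB97M-V/def2-TZVP 54.6 kcal/mol: a move by +0.5 kcal/mol. Its class, 55 steps computed alike, has a median of +0.5 kcal/mol for that change, with eight of ten from +0.1 kcal/mol to +1.0 kcal/mol: this step lies inside that span. Between M06-2X/def2-TZVP and ωB97M-V/def2-TZVP the class's median move is small, +0.5 kcal/mol: on a next step of this class computed alike it is the allowance that counts: 0.5 kcal/mol around the barrier at M06-2X/def2-TZVP with the median added, as in eight of ten or more of these steps. For this step too the sum came within the allowance: 54.6 kcal/mol, 0.0 kcal/mol from its barrier at ωB97M-V/def2-TZVP; without the median added the miss is 0.5 kcal/mol; this step is itself among the 55 steps counted.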